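`CO/[CH:6]=[CH:1]/CCC/[CH:3]=[CH:9]/[C:5](C(F)(F)F)=[CH2:4]`

A methoxy group stands on C6 and a trifluoromethyl group on C5 in the step `CO/[CH:6]=[CH:1]/CCC/[CH:3]=[CH:9]/[C:5](C(F)(F)F)=[CH2:4]>>CO[C@@H:6]1[CH2:4][C:5](C(F)(F)F)=[CH:9][C@@H:3]2CCC[C@H:1]21`. As drawn, from left to right, this step is an intramolecular Diels-Alder reaction. The reactant is an open-chain triene with three carbon-carbon double bonds. Two of these, C9-C3 and C4-C5, are joined through the single bond C5-C9 and make up the diene, whose termini are C3 and the methylene carbon C4. The third double bond, C6-C1, is the dienophile. Its carbon C6 bears the methoxy oxygen and one hydrogen, and its carbon C1 bears one hydrogen and the tether. That tether is a chain of three methylene groups running from C1 to C3, and it is the one link between diene and dienophile. C3 carries one hydrogen besides the tether. The inner diene carbon C5 carries the trifluoromethyl group and no hydrogen, and the inner diene carbon C9 carries one hydrogen. The product is an isomer of the reactant and is bicyclic: a six-membered ring and a five-membered ring, both all-carbon, share one edge. C4-C6 forms as a new bond in the six-membered ring. C3-C1 forms as a new bond and is the shared edge, and the three methylene groups complete the five-membered ring on it. C5-C9 rises to a double bond, the one carbon-carbon double bond of the product. C4-C5, C9-C3 and C6-C1 each drop to a single bond. No atom leaves either molecule. The product is drawn with defined configuration at the three stereocentres C6, C3 and C1. The geometries come from B3LYP-D3(BJ)/def2-SVP and stay the same at both levels; each reaction energy is taken between the reactant and the product, each at its lowest located minimum; the comparison is of electronic energies in the gas phase. From M06-2X/def2-TZVP to ωB97M-V/def2-TZVP this step's reaction energy goes from -32.2 kcal/mol to -36.2 kcal/mol: a shift of -4.0 kcal/mol. Among the 360 steps counted for this class, the shift has a median of -3.2 kcal/mol, eight of ten from -4.0 kcal/mol to -2.5 kcal/mol; this step is among those counted and lies at the lower end of that span. With a further step of this class in hand, take 3.2 kcal/mol off its reaction energy at M06-2X/def2-TZVP to estimate the one at ωB97M-V/def2-TZVP, give or take 0.8 kcal/mol (how far the span above reaches from its median); the margin is on the shift between the two levels alone, not on how accurate either level is. This step by the rule: -32.2 kcal/mol less 3.2 kcal/mol comes to -35.4 kcal/mol, where ωB97M-V/def2-TZVP gives -36.2 kcal/mol; 0.8 kcal/mol apart, inside the margin.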